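The same two molecules, `C[C:7]#[N+:9][CH2-:6]` and `CC(C)[C:3]#[C:1]C`, can join to a ring in two ways, and the paths differ in which atom pairs with which. The nitrile ylide has a methyl group on C7, a methylene end at C6 and N9 between them, with a formal negative charge on C6 and a formal positive charge on N9. The alkyne has an isopropyl group on C3 and a methyl group on C1. Each end of the ylide must bond to one alkyne carbon, and the two alkyne carbons carry different groups, so two pairings exist.

Path 2 is drawn as `C[C:7]#[N+:9][CH2-:6].CC(C)[C:3]#[C:1]C>>CC(C)[C:3]1=[C:1](C)[CH2:6][N:9]=[C:7]1C`: C7-C3 and C6-C1 form, and the isopropyl group sits on the ring carbon joined to C7. Path 1 is drawn as `C[C:7]#[N+:9][CH2-:6].CC(C)[C:3]#[C:1]C>>CC(C)[C:3]1=[C:1](C)[C:7](C)=[N:9][CH2:6]1`: C7-C1 and C6-C3 form, and the isopropyl group sits on the ring carbon joined to C6. The products, `C[C:7]1=[N:9][CH2:6][C:1](C)=[C:3]1C(C)C` on path 2 and `C[C:7]1=[N:9][CH2:6][C:3](C(C)C)=[C:1]1C` on path 1, are both five-membered rings with one nitrogen, and they differ in the places of the isopropyl and methyl groups. The triple bond between C3 and C1 is drawn as a double bond in both, and so is the triple bond between C7 and N9.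

Three questions stay open. How far have the new bonds come at each transition state? What barrier does each path show? Do the two new bonds of a path keep level with each other, or does one run ahead?

Here by bond order is meant the Wiberg bond order in the IAO basis, at B3LYP-D3(BJ)/def2-SVP. Take path 2. Its optimised saddle point has C7-C3 at 2.45 Å and C6-C1 at 2.49 Å at the transition state of path 2. In terms of bond order, C7-C3 stands at 19% of its change in bond order, and C6-C1 stands at 20% of its change in bond order. Path 1 pairs the atoms the other way round, and its saddle point has C7-C1 at 2.45 Å and C6-C3 at 2.50 Å at the transition state of path 1. On the same scale, C7-C1 stands at 18% of its change in bond order, and C6-C3 stands at 20% of its change in bond order.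

Now the energies, where the setting, unless another is named: electronic energy, ωB97M-V/def2-TZVP//B3LYP-D3(BJ)/def2-SVP, the gas phase, with a barrier measured from the separated molecules. Both paths set out from the same pair of molecules. In the calculation, the barrier in electronic energy above the separated molecules at ωB97M-V/def2-TZVP//B3LYP-D3(BJ)/def2-SVP in the gas phase on path 2, 11.1 kcal/mol, and that on path 1, 11.6 kcal/mol, are about the same. Set side by side, the barrier in electronic energy above the separated molecules at ωB97M-V/def2-TZVP//B3LYP-D3(BJ)/def2-SVP in the gas phase of path 1 and that of path 2 lie 0.5 kcal/mol apart, which counts as about the same. On this gap, path 2 and path 1 lie too close to name a winner.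

Where do the two saddle points stand between the starting molecules and the rings? The transition state is early in both paths. A further question concerns the balance between the two new bonds of each path. For path 2, C6-C1 and C7-C3 are about equally far along at the transition state of path 2, and, for path 1, at the transition state of path 1, C6-C3 and C7-C1 are about equally far along. In distance, C6-C1 at the transition state of path 2, 2.49 Å, is longer than C7-C3, 2.45 Å, and C7-C1 at the transition state of path 1, 2.45 Å, is shorter than C6-C3, 2.50 Å.

What of the two rings themselves? The reaction energy in electronic energy between the separate, relaxed molecules of the two sides at ωB97M-V/def2-TZVP//B3LYP-D3(BJ)/def2-SVP in the gas phase on path 2, -93.2 kcal/mol, is higher than that on path 1, -94.6 kcal/mol. The barriers can also be read at the level used for the geometries, where the barrier in electronic energy above the separated molecules at B3LYP-D3(BJ)/def2-SVP in the gas phase on path 2, 8.6 kcal/mol, and that on path 1, 9.0 kcal/mol, are about the same.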